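The nitrone `C/[N+:8]([O-:9])=[CH:3]/c1ccc(Cl)cc1` has a methyl group and the oxygen O9 on N8, and N8 is joined by a double bond to C3. That carbon bears one hydrogen and a para-chlorophenyl ring. In `N#CC[C:1]#[CH:5]` the triple bond C1-C5 has a hydrogen on C5, while C1 carries a methylene bonded to a cyano group. C1 and C5 thus differ by one cyanomethyl group, and the two nitrone atoms differ as well: C3 bears an aryl ring, and O9 has no further group.

Which alkyne carbon bonds to C3, and which to O9? Both ways close a ring of five atoms, made of N8, O9, C3, C1 and C5. The path named substituted carbon at oxygen is drawn as `C/[N+:8]([O-:9])=[CH:3]/c1ccc(Cl)cc1.N#CC[C:1]#[CH:5]>>C[N:8]1[O:9][C:1](CC#N)=[CH:5][C@H:3]1c1ccc(Cl)cc1`: C3-C5 forms and O9-C1 forms, giving `CN1OC(CC#N)=C[C@H]1c1ccc(Cl)cc1`. The path named substituted carbon at carbon joins the atoms the other way round, as `C/[N+:8]([O-:9])=[CH:3]/c1ccc(Cl)cc1.N#CC[C:1]#[CH:5]>>C[N:8]1[O:9][CH:5]=[C:1](CC#N)[C@H:3]1c1ccc(Cl)cc1`: C3-C1 forms and O9-C5 forms, giving `C[N:8]1[O:9][CH:5]=[C:1](CC#N)[C@H:3]1c1ccc(Cl)cc1`. In both products C3-N8 drops to a single bond and C1-C5 drops to a double bond. Each path is a single reaction step that forms two bonds.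

From the structures alone, which path should have the lower barrier? The forecaster reasoned that the alkyne would be nearly unpolarized, with the cyano group held off from the triple bond by the methylene. It thought that the frontier orbitals would then give little bias between C1 and C5. The forecaster judged that the placement would be decided mainly by the room around the reacting atoms. The forecaster pictured the branch on C1 and the aryl ring on C3 pressing on each other if those two carbons bonded, and it reasoned that the open oxygen would receive C1 with less trouble. A mild electronic nudge should point the same way, with the cyanomethyl-bearing carbon pairing with the nucleophilic oxygen. The forecaster expected that the substituted carbon at oxygen path would have the lower barrier.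

Unless something else is named, barriers are counted from the separated molecules and given in electronic energy, in the gas phase, at ωB97M-V/def2-TZVP//B3LYP-D3(BJ)/def2-SVP. The blind forecast that the substituted carbon at oxygen path would have the lower barrier does not hold: the barrier in electronic energy above the separated molecules at ωB97M-V/def2-TZVP//B3LYP-D3(BJ)/def2-SVP in the gas phase on the substituted carbon at carbon path, 12.3 kcal/mol, and that on the substituted carbon at oxygen path, 12.4 kcal/mol, are about the same.

How far have the bonds travelled at each saddle point? The bond orders are of Wiberg's kind, in the IAO basis, at B3LYP-D3(BJ)/def2-SVP. One optimised saddle point shows 2.20 Å for C3-C5 and 2.05 Å for O9-C1 at the transition state of the substituted carbon at oxygen path. C3-C5 stands at 34% of its change in bond order, and O9-C1 stands at 32% of its change in bond order.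

Its rival shows 2.24 Å for C3-C1 and 1.99 Å for O9-C5 at the transition state of the substituted carbon at carbon path. C3-C1 stands at 32% of its change in bond order, and O9-C5 stands at 35% of its change in bond order. Within this pair, O9-C5 and C3-C1 are about equally far along at the transition state of the substituted carbon at carbon path.

Where do the two saddle points stand between the starting molecules and the products? The transition state is early in both paths.

What separates the two barriers? The barrier in electronic energy above the separated molecules at ωB97M-V/def2-TZVP//B3LYP-D3(BJ)/def2-SVP in the gas phase of the substituted carbon at oxygen path and that of the substituted carbon at carbon path lie 0.1 kcal/mol apart, which counts as about the same. Set side by side, the substituted carbon at carbon path and the substituted carbon at oxygen path lie too close to name a winner.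

And the products? The two rings differ in where the cyanomethyl group sits: on the carbon bonded to O9, or on the carbon bonded to C3. Their energies come next. The reaction energy in electronic energy between the separate, relaxed molecules of the two sides at ωB97M-V/def2-TZVP//B3LYP-D3(BJ)/def2-SVP in the gas phase on the substituted carbon at carbon path, -50.0 kcal/mol, and that on the substituted carbon at oxygen path, -50.3 kcal/mol, are about the same.

One pair of barriers remains to be set beside these: the barrier in electronic energy above the separated molecules at B3LYP-D3(BJ)/def2-SVP in the gas phase on the substituted carbon at carbon path, 8.0 kcal/mol, and that on the substituted carbon at oxygen path, 8.4 kcal/mol, are about the same.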